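Question: follow the loss of dihydrogen from `C[C@@H](O)[C@@H](C)C#N` along its computed path, and say where the transition state lies and how the changing bonds stand there.

Begin at the reactant end of the path, where every bond is still as drawn. With the reacting atoms labelled the alcohol is `C[C@@H](C#N)[C@@H:3](C)[OH:9]`. C3 is the carbinol carbon. It carries the hydrogen H3, a methyl group, the hydroxyl oxygen O9 and the neighbouring carbon that bears the cyano group. O9 in turn holds H9. The products are the ketone `C[C:3](=[O:9])[C@@H](C)C#N` and dihydrogen, `[H][H]`. Reading one side against the other gives the list of changes: C3-H3 breaks, O9-H9 breaks, H3-H9 forms, and C3-O9 rises to a double bond. The cyano group, both methyl groups and the stereocentre next to C3 are drawn alike on both sides. The atoms C3, H3, H9 and O9 close a ring of four atoms at the transition state.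

Three things are open. How high is the barrier? Where on the path does the transition state lie? And how do the two bonds that break stand against the new bond at that place?

Two conventions are needed for the walk. On energies, unless something else is named, an energy here is an electronic energy at B3LYP-D3(BJ)/def2-SVP in the gas phase, and a barrier is counted from the minimum at the reactant end of the path. On bonding, the bond orders are of Wiberg's kind, in the IAO basis.

The first stop is on the way up, and the thing to look at is the distance between the two hydrogens beside the two bonds that still hold them: at 23% of the stretch of the path in which the bonds change the electronic energy at B3LYP-D3(BJ)/def2-SVP in the gas phase is 69.2 kcal/mol above the minimum at the reactant end of the path, with H3-H9 at 1.24 Å (bond order 0.06), C3-H3 at 1.36 Å (0.71), O9-H9 at 1.16 Å (0.55).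

Next comes the top of the profile. In the calculation, the transition state comes at 44% of the stretch of the path in which the bonds change. Judged by how far the bond changes have come, the transition state is central. The climb to it is a barrier in electronic energy above the minimum at the reactant end of the path at B3LYP-D3(BJ)/def2-SVP in the gas phase that comes to 85.9 kcal/mol. A single-point energy on the same geometry yields a barrier in electronic energy above the minimum at the reactant end of the path at ωB97M-V/def2-TZVP//B3LYP-D3(BJ)/def2-SVP in the gas phase that comes to 88.2 kcal/mol.

How do the bonds compare at this saddle point? For the carbon side, at the transition state, H3-H9 is less advanced than C3-H3. For the oxygen side, O9-H9 is further along than H3-H9 at the transition state. Does an intermediate or a second phase appear anywhere between the two ends? As computed, the path runs in one stage.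

The last stop lies on the product side of the saddle point. There the question is what remains between the two hydrogens and their former partners C3 and O9, and what the hydrogen pair itself looks like: at 77% of the stretch of the path in which the bonds change the electronic energy at B3LYP-D3(BJ)/def2-SVP in the gas phase is 61.2 kcal/mol above the minimum at the reactant end of the path, with H3-H9 at 0.78 Å (bond order 0.74), C3-H3 at 1.75 Å (0.06), O9-H9 at 1.73 Å (0.01).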